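On seeing `c1ccc(Oc2cc[n:7][c:6]([N:3]=[N+:9]=[N-:5])c2)cc1>>c1ccc(Oc2cc[n:7]3[n:5][n:9][n:3][c:6]3c2)cc1`, the forecaster reasoned that the azide group would close onto the neighbouring ring nitrogen. As drawn, from left to right, this step is an azide-tetrazole ring closure. In the reactant, C6 and N7 are bonded to each other in a six-membered pyridine ring. The azide chain is attached to C6 through N3, with N9 in the middle and N5 at its end. A phenoxy group stands on the ring carbon para to N7. The new bond is N7-N5, and no bond breaks as drawn. The product carries a five-membered ring fused to the six-membered ring.

The forecaster thought that the lone pair on N7 and the pi system of the azide would combine in the closure. It reasoned that the atoms would be well set up once the azide pointed toward N7. In the forecaster's view the main cost would be bending the linear azide. Bringing N5 toward N7 against lone-pair repulsion should add to that cost, and a partial disruption of the pyridine ring should add a further share. The forecaster expected the phenoxy oxygen to push electron density toward N7. That should make N7 a somewhat better nucleophile toward the azide terminus, and it should ease the closure slightly. The forecaster reasoned that the length of N7-N5 at the transition state would lie between the wide separation in the reactant and the short bond in the product. It concluded that the transition state would be central.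

How high does the path climb? Unless something else is named, an energy here is an electronic energy at ωB97X-D/def2-TZVP on geometries from B3LYP-D3(BJ)/def2-SVP in the gas phase, and a barrier is counted from the minimum at the reactant end of the path. The climb comes out as a 21.6 kcal/mol barrier in electronic energy above the minimum at the reactant end of the path at ωB97X-D/def2-TZVP//B3LYP-D3(BJ)/def2-SVP in the gas phase. The blind forecast of 22.0 kcal/mol for the barrier in electronic energy above the minimum at the reactant end of the path at ωB97X-D/def2-TZVP//B3LYP-D3(BJ)/def2-SVP in the gas phase came out 0.4 kcal/mol too high, which counts as a hit. The path runs in one stage. For the closure as a whole the calculation has a reaction energy of -2.5 kcal/mol in electronic energy between the minima at the two ends of the path at ωB97X-D/def2-TZVP//B3LYP-D3(BJ)/def2-SVP in the gas phase.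

The geometry comes next. The optimised structures have N7-N5 measuring 1.36 Å at the product end of the path and N7-N5 measuring 1.99 Å at the transition state. The forecast of 2.00 Å for N7-N5 came out 0.01 Å too long, which counts as a hit.

What of the electrons in the bonds and on the atoms? The bond orders are of Wiberg's kind, in the IAO basis and the charges are IAO charges, at B3LYP-D3(BJ)/def2-SVP. The ring nitrogen has a charge of -0.33 e on N7 at the reactant end of the path and a charge of -0.20 e on N7 at the transition state. The end of the azide chain has a charge of -0.13 e on N5 at the reactant end of the path and a charge of -0.07 e on N5 at the transition state. The optimised saddle geometry carries N7-N5 with a bond order of 0.44, C6-N3 with a bond order of 1.17 and N9-N5 with a bond order of 2.09. N7-N5 has made 37% of its change in bond order. The blind forecast that the transition state would be central does not hold: the transition state is early.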